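`Cl[C:1]#[N+:6][N-:9]c1ccccc1.O=C[CH:7]=[CH2:3]`

Chlorine on C1, a phenyl ring on N9, a formyl group on C7 and two hydrogens on C3: these are the groups at the reacting atoms of `Cl[C:1]#[N+:6][N-:9]c1ccccc1.O=C[CH:7]=[CH2:3]>>O=C[C@@H:7]1[N:9](c2ccccc2)[N:6]=[C:1](Cl)[CH2:3]1`.

As drawn, from left to right, this step is a 1,3-dipolar cycloaddition of a nitrile imine to an alkene.

What is each molecule on the left? One reactant, `Cl[C:1]#[N+:6][N-:9]c1ccccc1`, is an open chain of C1, N6 and N9. C1 is joined to the central nitrogen N6 by a triple bond, N6 carries a formal positive charge, and N9 carries a formal negative charge. The other reactant, `O=C[CH:7]=[CH2:3]`, is propenal, with a double bond between C3 and C7.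

What stands on the right? The product, `O=C[C@@H:7]1[N:9](c2ccccc2)[N:6]=[C:1](Cl)[CH2:3]1`, is one molecule with no formal charges. Its new ring has five atoms, three carbons and two nitrogens, in the order C1, C3, C7, N9, N6. The one double bond of this ring joins C1 and N6. C7 is a stereocentre, drawn with one configuration.

Which bonds are new, and which are gone? C1-C3 forms and N9-C7 forms. C3-C7 drops to a single bond. No bond breaks as drawn.

A reaction energy is the difference between the separate, relaxed molecules of the two sides; the energies are electronic, in the gas phase; both levels are run on one set of geometries, from B3LYP-D3(BJ)/def2-SVP.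

At B3LYP/def2-SVP this step's reaction energy is -58.8 kcal/mol; at B3LYP-D3(BJ)/def2-SVP it is -66.6 kcal/mol, a shift of -7.8 kcal/mol.

Among the 323 steps counted for this class, the median shift is -7.1 kcal/mol and eight of ten fall between -9.2 kcal/mol and -5.6 kcal/mol; this step is among those counted and lies inside that span.

Given a further step of the class, the estimate of the reaction energy at B3LYP-D3(BJ)/def2-SVP is the value at B3LYP/def2-SVP less 7.1 kcal/mol, with a margin of 2.1 kcal/mol, as far as that span reaches from the median; such a margin covers the move from one level to the other and says nothing of the error left at the second.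

For this step the rule yields -58.8 kcal/mol less 7.1 kcal/mol, that is -65.9 kcal/mol, against -66.6 kcal/mol at B3LYP-D3(BJ)/def2-SVP; the two values lie 0.7 kcal/mol apart, inside the margin.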